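Seeing `N#CC[N:5]=[N+:7]=[N-:3].C[C:2]#[C:1]C1CCCC1>>C[c:2]1[n:3][n:7][n:5](CC#N)[c:1]1C1CCCC1`, the forecaster thought that the azide would add across the triple bond and close a five-membered ring. As drawn, from left to right, this step is a 1,3-dipolar cycloaddition of an azide to an alkyne. In the discussion that follows, partner A is `N#CC[N:5]=[N+:7]=[N-:3]`, which bears N3, N5 and N7, and partner B is `C[C:2]#[C:1]C1CCCC1`, which bears C1 and C2. The drawing places the cyanomethyl group on N5, with N7 in the middle of the nitrogen chain and N3 at its terminus. The cyclopentyl ring stands on C1 and the methyl group on C2. Two bonds form, N5-C1 and N3-C2.

On the height of the barrier, the forecaster reasoned that the alkyne was internal and carried no activating group. It expected the pairing of orbitals to be weakly biased, and it thought the intrinsic barrier of an uncatalysed addition should remain high. The cyanomethyl group would withdraw electrons through one saturated carbon, and that effect should be limited. Both partners should also lose translational and rotational freedom on meeting, which would place the free-energy barrier above the electronic one.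

For the geometry, the forecaster mistook N3 for the more nucleophilic end of the dipole, which in an azide is the substituted nitrogen, here N5, and reasoned that N3 would face only a methyl group on C2. It expected the N5-C1 bond to be retarded by the withdrawing substituent on N5 and by the cyclopentyl ring on C1. N3-C2 should therefore be noticeably shorter than N5-C1, and both should stay remote from their final ring lengths. The forecaster concluded that the transition state should be central on the path.

The calculation speaks to each of these points in turn. The path has a single stage. The optimised structure has an N5-C1 distance of 2.30 Å at the transition state. The forecast of 2.32 Å for N5-C1 turned out 0.02 Å too long, which counts as a hit. The other new bond comes out with an N3-C2 distance of 2.11 Å. The forecast of 2.18 Å for N3-C2 turned out 0.07 Å too long, which counts as a hit. Both distances can be read against the closed ring, which has an N5-C1 distance of 1.37 Å at the product end of the path and an N3-C2 distance of 1.37 Å.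

The extent of bonding is a separate question, and charges are IAO charges and bond orders are Wiberg bond orders in the IAO basis, at B3LYP-D3(BJ)/def2-SVP. The two new contacts show an N5-C1 bond order of 0.22 at the transition state and an N3-C2 bond order of 0.32. Among the bonds already present, the structure has an N7-N3 bond order of 2.10 and a C1-C2 bond order of 2.46. N5-C1 has made 18% of its change in bond order, and N3-C2 has made 24% of its change in bond order. On average the two forming bonds stand at 21% of their change in bond order. On the position of the saddle point along the path, the blind forecast that the transition state would be central does not hold: the transition state is early.

Now to the energies: here the level is ωB97M-V/def2-TZVP//B3LYP-D3(BJ)/def2-SVP in the gas phase, energies are told in free energy (harmonic, 1 atm) and a barrier is measured from the separated molecules, save where something else is named. The orbitals of the separate partners come before any contact. Partner B has the HOMO of partner B at -6.7 eV at B3LYP-D3(BJ)/def2-SVP, and partner A has the LUMO of partner A at -1.6 eV at B3LYP-D3(BJ)/def2-SVP. The gap from the HOMO of partner A to the LUMO of partner B at B3LYP-D3(BJ)/def2-SVP, 9.1 eV, is larger than the gap from the HOMO of partner B to the LUMO of partner A at B3LYP-D3(BJ)/def2-SVP, 5.1 eV. Charge moves between the partners in the calculation: partner B has given up 0.11 e of charge at the transition state, and partner A has taken up 0.11 e of charge at the transition state.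

Reaching the saddle point also carries a cost in shape. The electronic distortion energy of partner A at B3LYP-D3(BJ)/def2-SVP in the gas phase, 19.6 kcal/mol, is larger than that of partner B, 9.2 kcal/mol. Against that cost stands an electronic interaction energy of -15.9 kcal/mol between the two distorted partners at the transition state at B3LYP-D3(BJ)/def2-SVP in the gas phase. Across the whole step the calculation reports a -52.8 kcal/mol reaction energy at ωB97M-V/def2-TZVP//B3LYP-D3(BJ)/def2-SVP in the gas phase, in free energy (harmonic, 1 atm), between the separate, relaxed molecules of the two sides. What remains is the barrier itself. The climb comes out as a 13.0 kcal/mol barrier at B3LYP-D3(BJ)/def2-SVP in the gas phase, in electronic energy, above the separated molecules. In free energy, the climb stands at a 33.2 kcal/mol barrier at ωB97M-V/def2-TZVP//B3LYP-D3(BJ)/def2-SVP in the gas phase, in free energy (harmonic, 1 atm), above the separated molecules. The blind forecast of 35.0 kcal/mol for the barrier in free energy (harmonic, 1 atm) above the separated molecules at ωB97M-V/def2-TZVP//B3LYP-D3(BJ)/def2-SVP in the gas phase turned out 1.8 kcal/mol too high, which counts as a hit.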